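Notes to self on the addition of `[CH:5]#[N+:3][O-:6]` to `C[N:8](C)/[CH:1]=[CH:2]/C=O`. Reading the drawings: the small partner is a three-atom chain C5, N3, O6, with a hydrogen on C5, a formal positive charge on N3 and a formal negative charge on O6. The other partner has an alkene C1-C2. C1 carries the dimethylamino nitrogen N8, and C2 carries the aldehyde group. The two ends of the alkene are therefore differently substituted, and the way round in which the chain adds matters for what comes out.

With labels the step is `[CH:5]#[N+:3][O-:6].C[N:8](C)/[CH:1]=[CH:2]/C=O>>C[N:8](C)[C@@H:1]1[CH:5]=[N:3][O:6][C@H:2]1C=O`. Two bonds form: C5-C1 is a new bond, and O6-C2 is a new bond. So the carbon end of the chain goes to the amino-bearing carbon and the oxygen end to the aldehyde-bearing carbon. C5-N3 drops to a double bond, and C1-C2 drops to a single bond. The product `CN(C)[C@@H]1C=NO[C@H]1C=O` is a five-membered heterocycle with the amino group and the aldehyde group on neighbouring ring carbons.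

At the saddle point, five of the six labelled atoms make up a ring, namely C1, C2, C5, N3 and O6. N8 stays outside that ring, attached to C1. The aldehyde carbonyl group is s-cis to the reacting C1-C2 double bond.

All stationary points were optimised at B3LYP-D3(BJ)/def2-SVP in the gas phase; every further level is a single point on those same structures. Questions for these notes: how high is the barrier at the level of the optimisation? How does the number differ at each further level? What does the reaction energy do alongside?

Convention before any number: unless something else is named, an energy here is an electronic energy at B3LYP-D3(BJ)/def2-SVP in the gas phase, and a barrier is counted from the separated molecules.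

The level of the optimisation yields a barrier in electronic energy above the separated molecules at B3LYP-D3(BJ)/def2-SVP in the gas phase that comes to 17.6 kcal/mol. Its companion is a -24.4 kcal/mol reaction energy in electronic energy between the separate, relaxed molecules of the two sides at B3LYP-D3(BJ)/def2-SVP in the gas phase.

Now the further levels, by name. For the Pople basis with the dispersion term kept, going from B3LYP-D3(BJ)/def2-SVP to B3LYP-D3(BJ)/6-31G(d)//B3LYP-D3(BJ)/def2-SVP, in electronic energy in the gas phase, lowers the barrier, counted from the separated molecules, by 2.6 kcal/mol. The reaction side there is a -30.8 kcal/mol reaction energy in electronic energy between the separate, relaxed molecules of the two sides at B3LYP-D3(BJ)/6-31G(d)//B3LYP-D3(BJ)/def2-SVP in the gas phase.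

Next on that basis, going from B3LYP-D3(BJ)/def2-SVP to B3LYP/6-31G(d)//B3LYP-D3(BJ)/def2-SVP, in electronic energy in the gas phase, raises the barrier, counted from the separated molecules, by 3.7 kcal/mol. It comes with a -24.5 kcal/mol reaction energy in electronic energy between the separate, relaxed molecules of the two sides at B3LYP/6-31G(d)//B3LYP-D3(BJ)/def2-SVP in the gas phase.

Back on the basis of the optimisation, going from B3LYP-D3(BJ)/def2-SVP to PBE0-D3(BJ)/def2-SVP//B3LYP-D3(BJ)/def2-SVP, in electronic energy in the gas phase, moves the barrier, counted from the separated molecules, by 0.4 kcal/mol, which counts as about the same. Alongside stands a -30.5 kcal/mol reaction energy in electronic energy between the separate, relaxed molecules of the two sides at PBE0-D3(BJ)/def2-SVP//B3LYP-D3(BJ)/def2-SVP in the gas phase.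

For the range-separated level, going from B3LYP-D3(BJ)/def2-SVP to ωB97X-D/6-311+G(d,p)//B3LYP-D3(BJ)/def2-SVP, in electronic energy in the gas phase, raises the barrier, counted from the separated molecules, by 4.7 kcal/mol. Its reaction side is a -31.0 kcal/mol reaction energy in electronic energy between the separate, relaxed molecules of the two sides at ωB97X-D/6-311+G(d,p)//B3LYP-D3(BJ)/def2-SVP in the gas phase.

For the remaining level, going from B3LYP-D3(BJ)/def2-SVP to M06-2X/def2-TZVP//B3LYP-D3(BJ)/def2-SVP, in electronic energy in the gas phase, raises the barrier, counted from the separated molecules, by 7.7 kcal/mol. The single point there has a -30.9 kcal/mol reaction energy in electronic energy between the separate, relaxed molecules of the two sides at M06-2X/def2-TZVP//B3LYP-D3(BJ)/def2-SVP in the gas phase.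

For quick lookup of all six barriers in one line: keeping the structures of the saddle point and of the minima on both sides as B3LYP-D3(BJ)/def2-SVP gave them, the barrier in electronic energy above the separated molecules in the gas phase is 17.6 kcal/mol at B3LYP-D3(BJ)/def2-SVP, 21.3 kcal/mol at B3LYP/6-31G(d), 15.1 kcal/mol at B3LYP-D3(BJ)/6-31G(d), 25.3 kcal/mol at M06-2X/def2-TZVP, 17.3 kcal/mol at PBE0-D3(BJ)/def2-SVP and 22.3 kcal/mol at ωB97X-D/6-311+G(d,p).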